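`C[B:2](C)[C@H:4]1[CH:7]=[CH:1][CH:6]=[C:8]1C1CC1>>C[B:2](C)[C@@H:7]1[CH:4]=[C:8](C2CC2)[CH:6]=[CH:1]1`

`C[B:2](C)[C@H:4]1[CH:7]=[CH:1][CH:6]=[C:8]1CC#N>>C[B:2](C)[C@@H:7]1[CH:4]=[C:8](CC#N)[CH:6]=[CH:1]1`

The two reactions drawn here belong to one class: read from left to right, each is a [1,5]-sigmatropic shift of a boryl group around a cyclopentadiene ring.

The single change between the two structures lies in the group on C8: a three-membered carbon ring in the cyclopropyl member, a methylene carbon carrying a cyano group in the cyanomethyl member. Everything else in the two reactants is alike. Each has a five-membered carbon ring of C4, C7, C1, C6 and C8, with double bonds C7-C1 and C6-C8. C4 is the saturated ring carbon; it carries one hydrogen and B2, a boron atom bearing two methyl groups. In both reactions one bond forms, B2-C7, and one breaks, B2-C4. Around the ring, C7-C1 drops to a single bond, C1-C6 rises to a double bond, C6-C8 drops to a single bond and C4-C8 rises to a double bond. The varied group stands next to a reacting atom: C8 is directly bonded to C4, the carbon that loses boron, and lies two bonds from C7, the carbon that gains it. Each product is a cyclopentadiene ring with B2 on C7, now the saturated carbon bearing one hydrogen, and with double bonds C4-C8 and C1-C6; the varied group remains on C8.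

All barriers here are electronic energies from one level, B3LYP-D3(BJ)/def2-SVP; no lower barrier is named where the two lie within 1.0 kcal/mol; for either member a barrier is the height above the reactant at its lowest located minimum; one set of geometries, from the gas phase, serves both media.

The cyclopropyl member comes to a barrier of 3.6 kcal/mol in the gas phase, the cyanomethyl member to one of 5.6 kcal/mol; the cyclopropyl member's is the lower by 2.0 kcal/mol.

The cyclopropyl member's barrier stands at 3.6 kcal/mol and the cyanomethyl member's at 5.2 kcal/mol in a conductor-like polarizable continuum model of toluene: the cyclopropyl member has the lower barrier, by 1.6 kcal/mol.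

From the gas phase to the conductor-like model of toluene the cyclopropyl member's barrier moves by 0.0 kcal/mol and the cyanomethyl member's by -0.4 kcal/mol; the gap, the cyanomethyl member's barrier less the cyclopropyl member's, goes from +2.0 kcal/mol to +1.6 kcal/mol: a move of 0.4 kcal/mol.

Taking the counted pairs of the class together, 71 pairs of 53 reactions, by size, the median move is 0.1 kcal/mol for a barrier and 0.1 kcal/mol for a gap, and eight gaps of ten move by 0.4 kcal/mol or less; counted over the 45 pairs whose gap is called in the gas phase: the same order in the conductor-like model of toluene in 42, the other order in none, too close to call in 3; the count takes in this pair too.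

Where a further pair of the class comes in, carry the gap over from the gas phase to the conductor-like model of toluene unchanged and allow 0.4 kcal/mol, which covers eight cases of ten; a single barrier moves no further here than a gap: 0.1 kcal/mol in the median against 0.1 kcal/mol; the 0.4 kcal/mol comes from the spread of the gaps' moves and says nothing of the error of the continuum model.

Worked on this pair: a move of 0.4 kcal/mol, within the allowance of 0.4 kcal/mol; the pair's order holds: the cyclopropyl member has the lower barrier in the gas phase and in the conductor-like model of toluene.

How often such an estimate holds was counted on some computed cases of the class; for further cases it may hold less often.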